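`C/[C:1]([C:7](=[O:9])[NH2:6])=[CH:8]\N`

The bonds of this rearrangement change within a ring of four atoms at the transition state: C1, C7, N6 and C8. In the reactant `C/[C:1]([C:7](=[O:9])[NH2:6])=[CH:8]\N` three sides of that ring are already bonds. C1 is doubly bonded to C8 and singly bonded to the carbonyl carbon C7, and C7 carries the amide nitrogen N6 as well as the oxygen O9. C1 also bears a methyl group, and C8 bears an amino group of its own. The fourth side, between N6 and C8, is open. In the product `C[C:1](=[C:7]=[O:9])[CH:8](N)[NH2:6]` the amide nitrogen stands on C8, which now holds two amino groups, and C7 is left with two neighbours only, C1 and O9, each drawn with a double bond.

Reading the two structures against each other gives the list of changes. C8-N6 forms. N6-C7 breaks. C8-C1 drops to a single bond, and C1-C7 rises to a double bond. The whole step is the passage of one amino group from the carbonyl carbon to the alkene carbon two positions away, written as `C/[C:1]([C:7](=[O:9])[NH2:6])=[CH:8]\N>>C[C:1](=[C:7]=[O:9])[CH:8](N)[NH2:6]`.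

Three questions are open. How high is the barrier for passing through a ring of this size? Where along the path does the transition state lie? And how do the lengths and bond orders of the bond being made and the bond being given up stand at the top and at the end of the path?

Two conventions are needed for the answers. For the bonds, bond orders are Wiberg bond orders in the IAO basis and charges are IAO charges. For the energies, what follows is electronic energy at B3LYP-D3(BJ)/def2-SVP in the gas phase wherever nothing else is named, with each barrier counted from the minimum at the reactant end of the path.

The place to look at is N6, which must be held by both carbons at once while it crosses the ring. On the position of the saddle point, the transition state lies at 47% of the stretch of the path in which the bonds change, and judged by how far the bond changes have come, the transition state is central. The two bonds to N6 can be inspected at that very place: 47% into the stretch of the path in which the bonds change, the electronic energy at B3LYP-D3(BJ)/def2-SVP in the gas phase stands at 48.1 kcal/mol above the minimum at the reactant end of the path; C8-N6 is 1.92 Å long (bond order 0.50), N6-C7 is 1.55 Å long (0.80). This energy is the height of the step, and the calculation assigns the migration a barrier of 48.1 kcal/mol in electronic energy above the minimum at the reactant end of the path at B3LYP-D3(BJ)/def2-SVP in the gas phase. A single-point energy on the same geometries yields a barrier of 49.0 kcal/mol in electronic energy above the minimum at the reactant end of the path at ωB97M-V/def2-TZVP//B3LYP-D3(BJ)/def2-SVP in the gas phase.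

The timing of the two bonds to N6 is the next matter. For the new bond, C8-N6 reaches half of its change at 48% of the stretch of the path in which the bonds change. For the old bond, N6-C7 reaches half of its change at 65% of that stretch. As to whether any pause separates these events, the path runs in one stage.

What remains to be examined is the far end of the path, where N6 has left C7 and the fragment made of C1, C7 and O9 stands as drawn in the product: 100% into the stretch of the path in which the bonds change, the electronic energy at B3LYP-D3(BJ)/def2-SVP in the gas phase stands at 34.0 kcal/mol above the minimum at the reactant end of the path; C8-N6 is 1.48 Å long (bond order 0.96), N6-C7 is 2.33 Å long (0.10).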